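Start with the ring on the left of this scheme and the small molecule beside it: `COc1c[c:5](=[O:3])[nH:6]cn1.[OH2:4]>>COc1c[c:5]([OH:3])[n:6]cn1.[OH2:4]`. What sits on the reacting atoms? O3 is a carbonyl oxygen on C5, H6 sits on N6, and N6 is a ring neighbour of C5. Go round the ring from C5 in the other direction and you pass one ring carbon, then reach the carbon that bears the methoxy group. The partner is one water molecule, O4 with its hydrogen H4.

What has to change? H6-N6 breaks and H6-O4 forms. O4-H4 breaks and O3-H4 forms. C5-O3 drops to a single bond. On the right, then, the ring carries a hydroxyl group at C5, and N6 has no hydrogen on it. As drawn, from left to right, this step is a tautomerisation by a 1,3-proton shift over one relay molecule.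

How high is the barrier to this shift? And when you hear one number for it, does that number stay put if you change the level of theory or the medium? Fix the terms of the count. What follows is electronic energy at ωB97M-V/def2-TZVP on geometries from B3LYP-D3(BJ)/ma-def2-SVP (with p functions on hydrogen) in a conductor-like polarizable continuum model of water, with each barrier counted from the separated molecules, wherever nothing else is named; the geometries were optimised in that medium too.

So, how high? For this saddle point the calculation finds a 10.6 kcal/mol barrier above the separated molecules, in electronic energy at ωB97M-V/def2-TZVP//B3LYP-D3(BJ)/ma-def2-SVP (with p functions on hydrogen) in a conductor-like polarizable continuum model of water.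

Now change the level alone. Keeping the structures of the saddle point and of the minima on both sides as B3LYP-D3(BJ)/ma-def2-SVP (with p functions on hydrogen) gave them, the barrier in electronic energy above the separated molecules in a conductor-like polarizable continuum model of water is 9.6 kcal/mol at B3LYP-D3(BJ)/ma-def2-SVP (with p functions on hydrogen), 10.1 kcal/mol at B3LYP-D3(BJ)/def2-TZVP, 9.1 kcal/mol at M06-2X/def2-TZVP and 10.6 kcal/mol at ωB97M-V/def2-TZVP. Each of those four numbers belongs to the same saddle point.

What about the medium? Going from the gas phase to a conductor-like polarizable continuum model of dichloromethane at B3LYP-D3(BJ)/ma-def2-SVP (with p functions on hydrogen), both on the geometries optimised in a conductor-like polarizable continuum model of water, in electronic energy, raises the barrier, counted from the separated molecules, by 9.0 kcal/mol. Take a second medium: going from the gas phase to a conductor-like polarizable continuum model of acetonitrile at B3LYP-D3(BJ)/ma-def2-SVP (with p functions on hydrogen), both on the geometries optimised in a conductor-like polarizable continuum model of water, in electronic energy, raises the barrier, counted from the separated molecules, by 10.0 kcal/mol. And the third: going from the gas phase to a conductor-like polarizable continuum model of water at B3LYP-D3(BJ)/ma-def2-SVP (with p functions on hydrogen), both on the geometries optimised in a conductor-like polarizable continuum model of water, in electronic energy, raises the barrier, counted from the separated molecules, by 10.2 kcal/mol.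

Where does the step lead? The path shows a 4.7 kcal/mol reaction energy between the minima at the two ends of the path, in electronic energy at B3LYP-D3(BJ)/ma-def2-SVP (with p functions on hydrogen) in a conductor-like polarizable continuum model of water. The step ends with a 3.0 kcal/mol reaction energy between the minima at the two ends of the path, in electronic energy at ωB97M-V/def2-TZVP//B3LYP-D3(BJ)/ma-def2-SVP (with p functions on hydrogen) in a conductor-like polarizable continuum model of water.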